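The bonds that have to be made in `N#C/[CH:7]=[CH:1]\[CH:9]=[CH2:6].N#C[C:2]#[C:3]C#N>>N#C[C@@H:7]1[CH:1]=[CH:9][CH2:6][C:2](C#N)=[C:3]1C#N` are C6-C2 and C7-C3, and the bonds that change their order are C1-C7, C6-C9, C9-C1 and C2-C3. The step drawn here, read from left to right, is a Diels-Alder reaction with an alkyne as the dienophile.

The diene `[CH2:6]=[CH:9]/[CH:1]=[CH:7]\C#N` is a chain of four carbons, C7, C1, C9 and C6, in which the double bonds C1-C7 and C6-C9 are joined through the single bond C9-C1. C6 is an unsubstituted methylene end. C7, the other end of the chain, carries one hydrogen and a cyano group, and C1 and C9 carry one hydrogen each. As drawn, the cyano group on C7 and the atom C9 stand cis across the C1-C7 double bond. The alkyne `N#C[C:2]#[C:3]C#N`, dicyanoacetylene, holds the triple bond C2-C3, and each of these two carbons carries one cyano group. The two alkyne carbons are equivalent as drawn, so the labels C2 and C3 mark no difference in constitution. C6 of the diene bonds to C2, and C7 bonds to C3. At the saddle point the reacting atoms C6, C9, C1, C7, C3 and C2 form a ring of six atoms. C1-C7 drops to a single bond, C6-C9 drops to a single bond, and C9-C1 rises to a double bond. C2-C3, a triple bond in the alkyne, is a double bond in the product. New in the product `N#C[C:2]1=[C:3](C#N)[C@H:7](C#N)[CH:1]=[CH:9][CH2:6]1` are a six-membered carbocycle and a stereocentre at C7, drawn in one configuration, which bears a hydrogen and a cyano group; C2 and C3 each retain a cyano group, and C6 remains a methylene.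

Geometries from B3LYP-D3(BJ)/def2-SVP; on them electronic energies in the gas phase, barriers from the separated molecules. -9.8 kcal/mol: by so much this step's barrier moves from B3LYP/def2-SVP, 27.4 kcal/mol, to B3LYP-D3(BJ)/def2-SVP, 17.6 kcal/mol. The 78 steps of its class computed alike show -8.5 kcal/mol in the median for that change, eight of ten between -9.8 kcal/mol and -7.3 kcal/mol: this step lies at the lower edge of that span. A next step of this class computed alike: its barrier at B3LYP/def2-SVP plus the class's median, give or take 1.3 kcal/mol, is what to expect at B3LYP-D3(BJ)/def2-SVP: it held in eight of ten or more of these steps. For this step the sum is 18.9 kcal/mol and the barrier at B3LYP-D3(BJ)/def2-SVP 17.6 kcal/mol: 1.3 kcal/mol apart, within the allowance.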